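Which atoms in this step change partners, and what can one step tell me about a further step of its class?

Begin with the drawing, `COC(=O)[c:7]1nc[cH:5][n:1][n:9]1.c1cncc([C:8]#[CH:2])c1>>COC(=O)[c:7]1nc[cH:5][c:8](-c2cccnc2)[cH:2]1.[N:1]#[N:9]`, and with what stands on the reacting atoms. C7 carries the methyl ester group, and its ring neighbours are N9 and an unlabelled ring nitrogen. C5 carries a hydrogen, and its ring neighbours are N1 and an unlabelled ring carbon. C8 carries a pyridine ring, and C2 carries a hydrogen.

The step drawn here, read from left to right, is a Diels-Alder reaction of a triazine or pyridazine with an alkyne in which dinitrogen leaves in the same kinetic step. From the saddle point the path followed at this level leads down to the aromatic ring and dinitrogen and passes the bicyclic adduct's geometry without stopping at a minimum.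

Now take the two sides in turn. The triazine on the left is a six-membered ring of three carbons and three nitrogens, and two of those nitrogens are direct neighbours. Those neighbours are N1 and N9. The other molecule on that side is the alkyne, whose triple bond joins C2, at the open end, to C8. The right side also holds two molecules. One is a bipyridine: a new six-membered ring with one nitrogen, linked by a single bond to the pyridine ring of the alkyne. The other is dinitrogen, made up of N1 and N9.

Two bonds are new on the product side: C7-C2 forms and C5-C8 forms. Two bonds are gone: C7-N9 breaks and N1-C5 breaks. N9-N1 is the triple bond of dinitrogen on the right, and C2-C8 is a ring bond of the new pyridine. In that ring, C7 and its ester group stand next to the ring nitrogen, and C2 with its hydrogen lies between C7 and C8.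

All energies are electronic energies in the gas phase; each reaction energy is taken between the separate, relaxed molecules of the two sides; both levels are run on one set of geometries, from B3LYP-D3(BJ)/def2-SVP. This step's reaction energy reads -104.0 kcal/mol at B3LYP-D3(BJ)/def2-SVP and -103.4 kcal/mol at B3LYP-D3(BJ)/def2-TZVP; that is a shift of +0.6 kcal/mol. Within the class, over 156 counted steps, shifts run from 0.0 kcal/mol to +1.7 kcal/mol in eight cases of ten, with a median of +1.0 kcal/mol; among those counted, this step lies inside that span. Given a further step of the class, the estimate of the reaction energy at B3LYP-D3(BJ)/def2-TZVP is the value at B3LYP-D3(BJ)/def2-SVP plus 1.0 kcal/mol, with a margin of 1.0 kcal/mol, that span's farthest reach from its median; the margin is on the shift between the two levels alone, not on how accurate either level is. Applied to this step, the rule turns -104.0 kcal/mol into -103.0 kcal/mol (plus 1.0 kcal/mol); the value computed at B3LYP-D3(BJ)/def2-TZVP is -103.4 kcal/mol, 0.4 kcal/mol away, inside the margin.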